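Which bonds have to be made and broken in `[cH:11]1[cH:7][cH:3][n:8][n:9][cH:2]1.CC(=O)O[CH:5]=[CH2:10]>>CC(=O)O[C@H:5]1[C@@H:2]2[CH:11]=[CH:7][C@@H:3]([N:8]=[N:9]2)[CH2:10]1`? C3-C10 and C2-C5 are the two that form. C10-C5 drops to a single bond, while N8-N9 and C11-C7 each rise to a double bond in the drawn product. The step drawn here, read from left to right, is a Diels-Alder reaction of an azine with an alkene.

Before a barrier can be quoted, a sceptic has to ask what is being quoted. What kind of energy is meant? From which zero is it counted? How high does the saddle point stand on each choice? What follows is electronic energy at ωB97M-V/def2-TZVP on geometries from B3LYP-D3(BJ)/def2-SVP in the gas phase wherever nothing else is named, with each barrier counted from the separated molecules. On that footing the calculation gives a barrier above the separated molecules, in electronic energy at ωB97M-V/def2-TZVP//B3LYP-D3(BJ)/def2-SVP in the gas phase that comes to 26.5 kcal/mol.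

What do the vibrations contribute at their zero point? Next comes a barrier above the separated molecules, in electronic energy with zero-point energy at ωB97M-V/def2-TZVP//B3LYP-D3(BJ)/def2-SVP in the gas phase that comes to 28.0 kcal/mol. What of enthalpy? The step shows a barrier above the separated molecules, in enthalpy at ωB97M-V/def2-TZVP//B3LYP-D3(BJ)/def2-SVP in the gas phase that comes to 27.1 kcal/mol. Free energy is the next kind to ask about, with every mode treated as harmonic. Here the saddle point stands at a barrier above the separated molecules, in free energy (harmonic, 1 atm) at ωB97M-V/def2-TZVP//B3LYP-D3(BJ)/def2-SVP in the gas phase that comes to 41.2 kcal/mol.

The soft modes need a closer look. The treatment of low modes after Grimme gives each vibration an entropy between that of a harmonic oscillator and that of a free rotor, closer to the rotor the softer the vibration, and it keeps zero-point energy and enthalpy harmonic. That treatment brings a barrier above the separated molecules, in free energy (low modes after Grimme, 1 atm) at ωB97M-V/def2-TZVP//B3LYP-D3(BJ)/def2-SVP in the gas phase that comes to 41.6 kcal/mol.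

Does the standard state matter as well? For the harmonic treatment, the other standard state brings a barrier above the separated molecules, in free energy (harmonic, 1 M) at ωB97M-V/def2-TZVP//B3LYP-D3(BJ)/def2-SVP in the gas phase that comes to 39.3 kcal/mol. With the soft modes treated as above, the step stands at a barrier above the separated molecules, in free energy (low modes after Grimme, 1 M) at ωB97M-V/def2-TZVP//B3LYP-D3(BJ)/def2-SVP in the gas phase that comes to 39.7 kcal/mol.

Is the separated pair the right zero at all? The two partners also form a complex, and counted from it the calculation reports a barrier above the complex of the two partners, in electronic energy at ωB97M-V/def2-TZVP//B3LYP-D3(BJ)/def2-SVP in the gas phase that comes to 32.9 kcal/mol. How far apart do the two zeros lie? Counted from the complex of the two partners the barrier in electronic energy at B3LYP-D3(BJ)/def2-SVP in the gas phase is 8.2 kcal/mol higher than counted from the separated molecules. One caution: in a basis of this size each partner borrows the other's basis functions once the two are close, which lowers the complex and the transition state by a few kcal/mol against the separated molecules (basis-set superposition).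

Where does the step lead? The path ends with a reaction energy of -0.7 kcal/mol between the minima at the two ends of the path, in electronic energy at B3LYP-D3(BJ)/def2-SVP in the gas phase. The same path carries a reaction energy of -7.3 kcal/mol between the minima at the two ends of the path, in electronic energy at ωB97M-V/def2-TZVP//B3LYP-D3(BJ)/def2-SVP in the gas phase.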